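`CC[C:2]#[N+:3][O-:4].COC(=O)[C:8](F)=[CH2:1]`

Two bonds have to be made here: C2-C8 forms between the carbon of the nitrile oxide and the fluorine-bearing carbon of the alkene, and O4-C1 forms between the oxide oxygen and the methylene end. No bond is broken outright. The partners are `CC[C:2]#[N+:3][O-:4]`, a nitrile oxide carrying an ethyl group, and `COC(=O)[C:8](F)=[CH2:1]`, an acrylate with fluorine and the methyl ester group both on C8. The product is `CC[C:2]1=[N:3][O:4][CH2:1][C@@:8]1(F)C(=O)OC`, a five-membered ring in which C8 has become a quaternary stereocentre holding fluorine, the ester group, C1 and C2. As drawn, C2-N3 drops to a double bond and C8-C1 drops to a single bond.

The drawing leaves several things open for anyone who wants to use this cycloaddition. How high is the climb? Where on the way does its top lie? Does the path run through in one go, or does it rest somewhere? Which of the two new bonds has come further at the top?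

Some conventions are needed to follow the path. For the energies, the level is B3LYP-D3(BJ)/def2-SVP in the gas phase and the energies are given in electronic energy, unless something else is named; a barrier is counted from the complex of the two partners. For the bonds, the bond orders are of Wiberg's kind, in the IAO basis.

Start at the reactant end and look at the two gaps that must close, carbon to carbon and oxygen to carbon. In the calculation, 5% into the stretch of the path in which the bonds change, the electronic energy at B3LYP-D3(BJ)/def2-SVP in the gas phase stands at 7.9 kcal/mol above the complex of the two partners; C2-C8 is 2.58 Å long (bond order 0.05), O4-C1 is 2.45 Å long (0.08).

The next thing to look for is the top of the hill. According to the computed path, the transition state comes at 40% of the stretch of the path in which the bonds change. The reacting atoms form a ring of five atoms there, with the ester carbonyl group s-cis to the reacting double bond of the acrylate. On the comparison of the two new bonds, at the transition state, O4-C1 and C2-C8 are about equally far along. As for the position of this point, judged by how far the bond changes have come, the transition state is early. On the question of a resting place, the path has a single stage.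

Now move on past the top toward the product end and look again at the same two distances, and at where the energy stands against the starting complex. The calculation finds that 75% into the stretch of the path in which the bonds change, the electronic energy at B3LYP-D3(BJ)/def2-SVP in the gas phase stands at 1.9 kcal/mol below the complex of the two partners; C2-C8 is 1.80 Å long (bond order 0.74), O4-C1 is 1.84 Å long (0.70).

That leaves the height of the climb itself, the number a chemist planning this ring closure asks for. The path's own top corresponds to a 16.3 kcal/mol barrier in electronic energy above the complex of the two partners at B3LYP-D3(BJ)/def2-SVP in the gas phase. A second energy evaluation on the same geometries yields an 18.2 kcal/mol barrier in electronic energy above the complex of the two partners at ωB97M-V/def2-TZVP//B3LYP-D3(BJ)/def2-SVP in the gas phase.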